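I start with what both paths have in common. The same two molecules come in: `[CH2:8]=[N+:4]1CCC(=O)[N-:2]1` and `[CH:6]#[C:3]CO`. The ring of the charged molecule has five atoms: two nitrogens side by side, two methylene carbons and a carbonyl carbon. One nitrogen, N4, carries a positive formal charge and a double bond out of the ring to the methylene carbon C8. The other, N2, carries a negative formal charge and is joined to the carbonyl carbon. The partner has a triple bond from C3 to C6. C3 carries the hydroxymethyl group. C6 carries a hydrogen.

That gives me two ends on one side, C8 and N2, and two ends on the other, C3 and C6. Whatever the pairing, two new bonds form, each joining one end to one end. C8-N4 drops to a single bond on both paths. C3-C6 is drawn triple on the left of the arrow and double on the right. Both formal charges are gone on the right. N4 ends with three single bonds, and N2 ends with three bonds too. Each drawn product holds two five-membered rings that share one bond. All of this is common ground.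

The fork lies in the pairing. I see two ways to match the ends. One is the substituted carbon at carbon path: `O=C1CC[N+:4](=[CH2:8])[N-:2]1.OC[C:3]#[CH:6]>>O=C1CC[N:4]2[CH2:8][C:3](CO)=[CH:6][N:2]12`. Here C8-C3 forms and N2-C6 forms. The carbon with the hydroxymethyl group ends up bonded to C8, and the carbon with the hydrogen ends up bonded to N2. The product is `O=C1CCN2CC(CO)=CN12`. The other is the substituted carbon at nitrogen path: `O=C1CC[N+:4](=[CH2:8])[N-:2]1.OC[C:3]#[CH:6]>>O=C1CC[N:4]2[CH2:8][CH:6]=[C:3](CO)[N:2]12`. Here C8-C6 forms and N2-C3 forms. The carbon with the hydroxymethyl group now ends up bonded to N2, and the carbon with the hydrogen ends up bonded to C8. The product is `O=C1CCN2CC=C(CO)N12`. The two products differ in the place of the hydroxymethyl group on the new ring. I commit to that reading.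

Three things are open for me. How long are the new bonds at each transition state? How high is each barrier? Which path has the smaller barrier, and by how much?

One thing to fix before I follow any bond: bond orders are Wiberg bond orders in the IAO basis, at B3LYP-D3(BJ)/def2-SVP.

I take the substituted carbon at carbon path now. The optimised structure has 2.23 Å for C8-C3 and 2.22 Å for N2-C6 at the transition state of the substituted carbon at carbon path. How far have these two bonds come? C8-C3 stands at 31% of its change in bond order, and N2-C6 stands at 26% of its change in bond order.

Now I switch to the substituted carbon at nitrogen path and ask the same two things. Its optimised structure has 2.16 Å for C8-C6 and 2.39 Å for N2-C3 at the transition state of the substituted carbon at nitrogen path. And the bond orders? C8-C6 stands at 34% of its change in bond order, and N2-C3 stands at 19% of its change in bond order.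

Where do these two structures stand on their paths? The transition state is early in both paths.

Now I need energies. The level is ωB97M-V/def2-TZVP//B3LYP-D3(BJ)/def2-SVP in the gas phase, the energies are given in electronic energy and a barrier is counted from the separated molecules, unless something else is named. I set the two transition states side by side. From the substituted carbon at nitrogen path to the substituted carbon at carbon path the barrier in electronic energy above the separated molecules at ωB97M-V/def2-TZVP//B3LYP-D3(BJ)/def2-SVP in the gas phase goes up by 5.5 kcal/mol, from 3.7 kcal/mol to 9.2 kcal/mol. My verdict question gets its answer here: the substituted carbon at nitrogen path is favoured over the substituted carbon at carbon path, of the paths computed.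

Next I turn to the two products. The reaction energy in electronic energy between the separate, relaxed molecules of the two sides at ωB97M-V/def2-TZVP//B3LYP-D3(BJ)/def2-SVP in the gas phase on the substituted carbon at carbon path, -60.5 kcal/mol, is higher than that on the substituted carbon at nitrogen path, -65.5 kcal/mol.

I take one more look at the two barriers. The barrier in electronic energy above the separated molecules at B3LYP-D3(BJ)/def2-SVP in the gas phase on the substituted carbon at nitrogen path, -2.4 kcal/mol, is lower than that on the substituted carbon at carbon path, 5.1 kcal/mol.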